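Bonds that have to change, with labels on the reacting atoms: `CN(C)C(=O)[C@@:8]12O[C@@H:6]([CH:9]=[CH:2]1)[C:7](C(F)(F)F)=[C:1]2C(F)(F)F>>CN(C)C(=O)[c:8]1o[cH:6][c:7](C(F)(F)F)[c:1]1C(F)(F)F.[CH:2]#[CH:9]`.

The step drawn here, read from left to right, is a retro-Diels-Alder loss of an alkyne from a 7-oxanorbornadiene to a furan.

C8-C2 and C6-C9 are the two bonds that break, and no bond forms between atoms that are apart in the reactant. The other changes are changes of order among atoms already joined. C8-C1 and C7-C6 each gain double-bond character, and C1-C7 drops to a single bond. C9-C2 starts as a double bond and ends as a triple bond.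

The reactant, `CN(C)C(=O)[C@:8]12[CH:2]=[CH:9][C@H:6](O1)[C:7](C(F)(F)F)=[C:1]2C(F)(F)F`, is a bicycle with C8 and C6 as its two bridgeheads. Three links run between these atoms: the oxygen atom, the pair C2 and C9 joined by a double bond, and the pair C1 and C7 joined by a double bond. Two five-membered rings contain the oxygen, and a six-membered ring runs through C8, C2, C9, C6, C7 and C1. C8 bears the dimethylamide group through its carbonyl carbon and has no hydrogen. C6 bears one hydrogen. C1 and C7 each bear a trifluoromethyl group, and C2 and C9 each bear one hydrogen. The reactant has stereo marks at C8 and C6, and neither product has any.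

The oxygen keeps its bonds to C8 and C6, and no bond to a substituent is among those that change. What is new in `CN(C)C(=O)[c:8]1o[cH:6][c:7](C(F)(F)F)[c:1]1C(F)(F)F` is the furan ring of the oxygen, C8, C1, C7 and C6, with the dimethylamide group on C8, next to the oxygen, and a hydrogen on C6, also next to the oxygen. The other product is acetylene, `[CH:2]#[CH:9]`, made of C2 and C9, each with its one hydrogen.

Counted from the reactant at its lowest located minimum; in this class one molecule passes through the saddle point; all at B3LYP-D3(BJ)/def2-SVP in the gas phase, the geometries and harmonic frequencies too.

Zero-point energy is what a molecule's vibrations keep at absolute zero; a barrier takes in its change from starting point to saddle point.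

In electronic energy 36.6 kcal/mol, with zero-point energy 33.3 kcal/mol: this reaction's correction comes to -3.3 kcal/mol.

196 reactions counted for the class: a median correction of -2.9 kcal/mol, four in five between -3.4 kcal/mol and -2.3 kcal/mol.

Among these reactions a correction of -2.9 kcal/mol brought the electronic barrier to the one with zero-point energy, within a margin of 0.6 kcal/mol, in at least four cases in five.

36.6 kcal/mol less 2.9 kcal/mol leaves 33.7 kcal/mol; computed: 33.3 kcal/mol; the gap, 0.4 kcal/mol, lies inside the margin.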